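Let us start from what is on the board. Here is the difluoromethyl member, `C[C:8]#[N+:3][O-:9].C/[N:2]=[CH:5]/CC(F)F>>C[C:8]1=[N:3][O:9][C@H:5](CC(F)F)[N:2]1C`, and beside it the trifluoromethyl member, `C[C:8]#[N+:3][O-:9].C/[N:2]=[CH:5]/CC(F)(F)F>>C[C:8]1=[N:3][O:9][C@@H:5](CC(F)(F)F)[N:2]1C`. In both, the nitrile oxide `C[C:8]#[N+:3][O-:9]` meets an imine. C8 carries a methyl group, N2 carries a methyl group, and C5 carries a hydrogen and a methylene. C8-N2 forms, O9-C5 forms, C8-N3 drops to a double bond, and N2-C5 drops to a single bond. A five-membered ring closes.

The group we vary stands on none of these atoms. The methylene lies next to C5, and the fluorinated carbon stands one bond beyond the methylene. That carbon holds two fluorines and a hydrogen in the difluoromethyl member and three fluorines in the trifluoromethyl member. None of its bonds changes in the reaction.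

What does a swap at that distance do to the barrier? Does O9-C5, the forming bond nearest the swap, stand at the same stage in both members? And C8-N2? How evenly do the two bonds change, and where does the step end?

We begin with the energy. Energies are given in electronic energy at ωB97M-V/def2-TZVP//B3LYP-D3(BJ)/def2-SVP in the gas phase, unless something else is named, and a barrier is counted from the separated molecules. For this pair, going from the trifluoromethyl member to the difluoromethyl member lowers the barrier in electronic energy above the separated molecules at ωB97M-V/def2-TZVP//B3LYP-D3(BJ)/def2-SVP in the gas phase by 1.2 kcal/mol, from 10.9 kcal/mol to 9.7 kcal/mol.

Now we look at the two transition states. Bond orders are Wiberg bond orders in the IAO basis, at B3LYP-D3(BJ)/def2-SVP. We ask about O9-C5 next, the forming bond whose carbon bears the methylene. Then we ask about C8-N2, the forming bond whose two atoms each carry a methyl group. The two members are about the same in the mean share of their change in bond order that the two forming bonds have made, the share of its change in bond order that C8-N2 has made and the share of its change in bond order that O9-C5 has made, all at the transition state.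

Where do these saddle points lie on the path? The transition state is early in both members.

How evenly do the two bonds change? The synchronicity at the transition state of the difluoromethyl member, 0.72, is smaller than that at the transition state of the trifluoromethyl member, 0.78.

Now we go to the end of the step, the closed ring set against the separated molecules. The reaction energy in electronic energy between the separate, relaxed molecules of the two sides at ωB97M-V/def2-TZVP//B3LYP-D3(BJ)/def2-SVP in the gas phase for the trifluoromethyl member, -45.5 kcal/mol, is higher than that for the difluoromethyl member, -46.9 kcal/mol.

Finally we come back to the barriers, this time from the calculation that supplied the geometries. The barrier in electronic energy above the separated molecules at B3LYP-D3(BJ)/def2-SVP in the gas phase for the difluoromethyl member, 5.4 kcal/mol, is lower than that for the trifluoromethyl member, 7.4 kcal/mol.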